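Two bonds have to be made in `Cc1ccc([C:4](=[O:5])[CH:6]=[C:9]=[O:3])cc1.CO[C:8]#[CH:7]>>CO[c:8]1[o:5][c:4](-c2ccc(C)cc2)[cH:6][c:9](=[O:3])[cH:7]1`: O5-C8 and C9-C7. As drawn, from left to right, this step is a [4+2] cycloaddition of an alpha-oxoketene with an alkyne to a 4H-pyran-4-one. In `Cc1ccc([C:4](=[O:5])[CH:6]=[C:9]=[O:3])cc1` a chain of three carbons runs from C4 to C9. C4 bears a para-tolyl group and is doubly bonded to O5, which makes it a ketone carbon. C6 carries one hydrogen and is doubly bonded to C9. C9 is also doubly bonded to O3, so that C6, C9 and O3 form the cumulated ketene unit. In `[CH:7]#[C:8]OC` the triple bond C8-C7 has two different ends: C8 bears the methoxy group through its oxygen, and C7 bears one hydrogen. The stretch O5, C4, C6, C9 is a chain of four atoms, and its two ends, O5 and C9, are the atoms that meet the alkyne. O5 bonds to the methoxy-bearing C8, and C9 bonds to the hydrogen-bearing C7. Within the stretch, O5-C4 drops to a single bond, C4-C6 rises to a double bond and C6-C9 drops to a single bond. C8-C7 drops from a triple to a double bond. C9 and O3 are drawn doubly bonded on both sides of the arrow. The drawn structures show no bond broken outright, and the hydrogens on C6 and C7 stay in place. The product holds a new six-membered ring with one oxygen atom in it. O5 now links C4, which keeps the para-tolyl group, to C8, which keeps the methoxy group, and O3 stands outside the ring as a carbonyl oxygen on C9. Gas phase, electronic energies, barriers from the separated molecules; the geometries come from B3LYP-D3(BJ)/def2-SVP. 8.7 kcal/mol at B3LYP/def2-SVP, 3.2 kcal/mol at B3LYP-D3(BJ)/def2-SVP: this step's barrier moves by -5.5 kcal/mol between the two. Over 127 steps of the class, computed alike, that change has a median of -6.0 kcal/mol; its middle eight tenths run from -6.9 kcal/mol to -5.2 kcal/mol: this step lies inside that span. Add the class's median to a barrier at B3LYP/def2-SVP: in eight of ten or more of these steps the sum lay within 0.9 kcal/mol of the barrier at B3LYP-D3(BJ)/def2-SVP; on a next step of the class allow for as much. This step's own sum, 2.7 kcal/mol, misses its barrier at B3LYP-D3(BJ)/def2-SVP by 0.5 kcal/mol: within the allowance; taken as it is, the barrier at B3LYP/def2-SVP misses that at B3LYP-D3(BJ)/def2-SVP by 5.5 kcal/mol; this step is one of the 127 steps counted. B3LYP-D3(BJ)/def2-SVP puts this step's barrier too low: on the same geometries ωB97M-V/def2-TZVP gives 10.2 kcal/mol.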